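The case under discussion is `c1ccc(O/[CH:9]=[CH:5]/[CH:6]=[CH2:1])cc1.N#C[C:7]#[C:2]C#N>>N#C[C:7]1=[C:2](C#N)[C@@H:9](Oc2ccccc2)[CH:5]=[CH:6][CH2:1]1`. Read as drawn, C9 at one end of the four-carbon chain carries a phenoxy group through oxygen, while C1 at the other end is a methylene end, and C5 and C6 between them each bear one hydrogen. In the other reactant, C7 and C2 are joined by a triple bond, and each of the two carbons bears a cyano group. The drawing pairs C1 with C7 and C9 with C2. C1-C7 and C9-C2 are new bonds, so a ring of six atoms closes: C1, C6, C5, C9, C2 and C7. C5-C9 drops to a single bond, C1-C6 drops to a single bond, and C6-C5 rises to a double bond. C7-C2, drawn triple on the left, is drawn double on the right, with its two cyano groups still in place. The phenoxy group ends on the ring carbon C9, next to C2.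

The step drawn here, read from left to right, is a Diels-Alder reaction with an alkyne as the dienophile.

How high is the saddle point between these two ends? Which number belongs to it, once the kind of energy, the zero, the level and the medium have been named? How far does that number move when only the level changes and the structures stay, and how far when a continuum medium enters?

The setting, unless another is named: electronic energy, ωB97M-V/def2-TZVP//B3LYP-D3(BJ)/def2-SVP, the gas phase, with a barrier measured from the separated molecules. This step has a barrier of 13.7 kcal/mol at ωB97M-V/def2-TZVP//B3LYP-D3(BJ)/def2-SVP in the gas phase, in electronic energy, above the separated molecules.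

The same structures can now be carried through other levels. Keeping the structures of the saddle point and of the minima on both sides as B3LYP-D3(BJ)/def2-SVP gave them, the barrier in electronic energy above the separated molecules in the gas phase is 8.0 kcal/mol at B3LYP-D3(BJ)/def2-SVP, 10.1 kcal/mol at B3LYP-D3(BJ)/def2-TZVP, 11.1 kcal/mol at M06-2X/6-31G(d), 13.6 kcal/mol at M06-2X/def2-TZVP and 13.7 kcal/mol at ωB97M-V/def2-TZVP. Each of the comparisons below starts from the level that supplied the geometries. Staying with the functional of the geometry, going from B3LYP-D3(BJ)/def2-SVP to B3LYP-D3(BJ)/def2-TZVP//B3LYP-D3(BJ)/def2-SVP, in electronic energy in the gas phase, raises the barrier, counted from the separated molecules, by 2.1 kcal/mol. With a change of functional and basis set, going from B3LYP-D3(BJ)/def2-SVP to M06-2X/6-31G(d)//B3LYP-D3(BJ)/def2-SVP, in electronic energy in the gas phase, raises the barrier, counted from the separated molecules, by 3.1 kcal/mol. A third comparison runs likewise: going from B3LYP-D3(BJ)/def2-SVP to M06-2X/def2-TZVP//B3LYP-D3(BJ)/def2-SVP, in electronic energy in the gas phase, raises the barrier, counted from the separated molecules, by 5.6 kcal/mol.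

Four further comparisons come last, in two pairs. The barrier, counted from the separated molecules, falls by 3.2 kcal/mol on the way from the gas phase into a conductor-like polarizable continuum model of acetonitrile, at B3LYP-D3(BJ)/def2-SVP, in electronic energy. With the second model of that pair, the barrier, counted from the separated molecules, falls by 3.5 kcal/mol on the way from the gas phase into the SMD (solvation model based on density) continuum model of acetonitrile, at B3LYP-D3(BJ)/def2-SVP, in electronic energy. The other pair comes next. The barrier, counted from the separated molecules, falls by 1.6 kcal/mol on the way from the gas phase into a conductor-like polarizable continuum model of toluene, at B3LYP-D3(BJ)/def2-SVP, in electronic energy. With the second model of this pair, the barrier, counted from the separated molecules, moves by 0.8 kcal/mol on the way from the gas phase into the SMD (solvation model based on density) continuum model of toluene, at B3LYP-D3(BJ)/def2-SVP, in electronic energy: the two values count as about the same.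

The step leads to the ring of the product. The path has a reaction energy of -64.7 kcal/mol at ωB97M-V/def2-TZVP//B3LYP-D3(BJ)/def2-SVP in the gas phase, in electronic energy, between the minima at the two ends of the path. The same path also has a reaction energy of -57.5 kcal/mol at B3LYP-D3(BJ)/def2-SVP in the gas phase, in electronic energy, between the minima at the two ends of the path.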